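Which atom takes up the hydrogen that leaves the ring here?

The step as drawn is `[C@@H:8]1([C@@H](CC(=C[C@@H:4]1[O:6][C:9](C)=[O:3])C(O)=O)OC(/C=C/c1ccc(cc1)O)=O)O>>[C:9]([OH:3])(C)=[O:6].C(/c1ccc(O)cc1)=C\C(=O)O[C@H]1[C:8](O)=[CH:4]C=C(C(=O)O)C1`. Read left to right, the step is a loss of acetic acid from an acetate.

Start with the labels. C4 is a ring carbon that carries the acetate through O6. C9 is the carbonyl carbon of that acetate, and O3 is its carbonyl oxygen. C8 is the ring neighbour of C4, and it bears a hydroxyl group and the hydrogen H8. The other ring neighbour of C4 is a carbon of the ring's double bond, and the far carbon of that double bond carries the carboxylic acid group. The other ring neighbour of C8 carries a second ester group, whose acid part ends in a phenol ring. All of these groups appear unchanged on the right.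

The left side holds one molecule. The partner for H8 is O3 of the acetate, and O3-H8 is the new bond. O6-C4 breaks, and C8-H8 breaks. C9-O3 falls to a single bond, C9-O6 becomes a double bond, and C4-C8 turns into a double bond. The two oxygens of the acetate swap roles: the one joined to the ring becomes the carbonyl oxygen of acetic acid, and the carbonyl oxygen becomes its hydroxyl oxygen.

How far apart are these atoms at the transition state? The reactant has O6-C4 measuring 1.44 Å in the path's first minimum and a C8-H8 distance of 1.09 Å at the path's start. The saddle point shows lengths of 1.37 Å for O3-H8 and 2.05 Å for O6-C4 and 1.29 Å for C8-H8. In the acetic acid, the calculation yields O3-H8 at 0.98 Å in the path's last minimum.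

Which of the bonds has changed furthest in that one picture? In what comes next, the Wiberg bond orders were computed with GFN2-xTB. On the ring, the saddle point has a bond order of 0.27 for O6-C4 in the transition state and a bond order of 0.46 for C8-H8. The new bond to the hydrogen stands at a bond order of 0.33 for O3-H8. Inside the acetate, the two carbon-oxygen bonds show a bond order of 1.42 for C9-O3 and a bond order of 1.49 for C9-O6. Between the two ring carbons there is a bond order of 1.28 for C4-C8.

How high is the step, and where do the products lie? For the height, what counts is this: the scale is gas-phase electronic energy, from the path's first minimum. The source of geometries and energies is OrbMol v2, which is a neural network potential. The potential approximates ωB97M-V in def2-TZVPD. Each electronic energy holds a correction from a small network taught on related steps at the potential's target DFT level. The calculation arrives at a 49.8 kcal/mol barrier. On the product side, the step comes with an energy change of 1.7 kcal/mol from one end of the path to the other, the products staying together as one complex. The barrier rests on one initial conformer. Zero-point energy is not part of the electronic energies, while a hydrogen moves in this step.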